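`CCC[C:8]#[N+:5][S-:1].c1cncc([C:6]#[CH:2])c1`

How does this ring closure change when the group on C6 is trifluoromethyl in place of 3-pyridyl?

Let us start with the drawings. The 3-pyridyl reaction is `CCC[C:8]#[N+:5][S-:1].c1cncc([C:6]#[CH:2])c1>>CCC[c:8]1[n:5][s:1][cH:2][c:6]1-c1cccnc1`, and the trifluoromethyl reaction is `CCC[C:8]#[N+:5][S-:1].FC(F)(F)[C:6]#[CH:2]>>CCC[c:8]1[n:5][s:1][cH:2][c:6]1C(F)(F)F`. In both, the partner `CCC[C:8]#[N+:5][S-:1]` brings S1, N5 and C8, with a propyl chain on C8, and the alkyne brings C2 and C6. C2 carries a hydrogen. C6 carries the group that varies: `[CH:2]#[C:6]c1cccnc1` has the 3-pyridyl ring there, and `[CH:2]#[C:6]C(F)(F)F` has the trifluoromethyl group. C8-C6 forms and S1-C2 forms, while C8-N5 and C6-C2, both drawn triple in the reactants, end up as bonds of the new ring. The varied group sits directly on an atom that gains a bond, and C2, which also gains a bond, is the neighbour of that atom.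

Two questions are open. What does the swap do to the barrier? And what does each transition state look like?

For the energies, barriers are counted from the separated molecules; unless something else is named they are given in electronic energy, in the gas phase, at ωB97M-V/def2-TZVP//B3LYP-D3(BJ)/def2-SVP. In the calculation, going from the trifluoromethyl member to the 3-pyridyl member raises the barrier in electronic energy above the separated molecules at ωB97M-V/def2-TZVP//B3LYP-D3(BJ)/def2-SVP in the gas phase by 4.3 kcal/mol, from 5.7 kcal/mol to 10.0 kcal/mol. For comparison, the barrier in electronic energy above the separated molecules at B3LYP-D3(BJ)/def2-SVP in the gas phase for the trifluoromethyl member, 1.0 kcal/mol, is lower than that for the 3-pyridyl member, 5.5 kcal/mol.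

Now the transition states. For these, bond orders are Wiberg bond orders in the IAO basis, at B3LYP-D3(BJ)/def2-SVP. Start at C6, the atom that bears the group, and ask how far it stands from C8; then ask the same of S1 and C2. The optimised structures have lengths of 2.40 Å for C8-C6 and 2.55 Å for S1-C2 at the transition state of the 3-pyridyl member, and lengths of 2.41 Å for C8-C6 and 2.66 Å for S1-C2 at the transition state of the trifluoromethyl member. The two members are about the same in the C8-C6 distance, the share of its change in bond order that C8-C6 has made and the share of its change in bond order that S1-C2 has made, all at the transition state. On the path as a whole, the transition state is early in both members.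

Where does each step end? The reaction energy in electronic energy between the separate, relaxed molecules of the two sides at ωB97M-V/def2-TZVP//B3LYP-D3(BJ)/def2-SVP in the gas phase for the 3-pyridyl member, -84.4 kcal/mol, is higher than that for the trifluoromethyl member, -92.0 kcal/mol.

Back at the transition state, what about S1-C2, the new bond at C2? S1-C2 at the transition state of the 3-pyridyl member, 2.55 Å, is shorter than that bond at the transition state of the trifluoromethyl member, 2.66 Å.

How does the S1-C2 distance go along with the barrier in this pair?

In this pair the lower barrier in electronic energy above the separated molecules at ωB97M-V/def2-TZVP//B3LYP-D3(BJ)/def2-SVP in the gas phase goes with the longer S1-C2 distance at the transition state.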